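The bonds to be made and broken stand in `C[OH:1].[H]/N=[C:3](/C)[C@H:5](N)O>>N[CH2:5]O.[H]/N=[C:3](/C)[O:1]C`: C5-H1 forms, C3-O1 forms, O1-H1 breaks and C5-C3 breaks. In this step a carbon-hydrogen bond forms, a carbon-oxygen bond forms, a carbon-carbon bond breaks and a hydrogen-oxygen bond breaks; the steps of its class, steps that start from two molecules, taken from a public data set and computed anew, all share this pattern of bonds between the same elements. Membership goes by the changing bonds and by which of them share an atom, not by what else the molecules bear; the largest member has 10 non-hydrogen atoms. Methanol, `C[OH:1]`, brings O1, which bears a methyl group and H1. The second molecule, `[H]/N=[C:3](/C)[C@H:5](N)O`, is an imine: C3 is the imine carbon, double-bonded to a nitrogen that carries one hydrogen, and it bears a methyl group as well as C5. C5 is drawn as a stereocentre, with a hydrogen, an amino group and a hydroxyl group beside its bond to C3. In this step O1 gives up H1 to C5, and C3 gives up C5 for O1. At the saddle point the reacting atoms C3, C5, H1 and O1 form a ring of four atoms. New in the products are C5-H1 in aminomethanol, `N[CH2:5]O`, where C5 now bears two hydrogens and is no stereocentre, and C3-O1 in the imidate `[H]/N=[C:3](/C)[O:1]C`, where C3 now bears a methoxy group. Barriers from the separated molecules, in electronic energy, in the gas phase, on geometries optimised at B3LYP-D3(BJ)/def2-SVP. This step's barrier is 69.6 kcal/mol at B3LYP-D3(BJ)/def2-SVP and 80.4 kcal/mol at ωB97M-V/def2-TZVP: it moves by +10.8 kcal/mol. Among the 69 steps of its class computed alike the median move is +8.8 kcal/mol; between +6.8 kcal/mol and +10.3 kcal/mol lie eight of ten: this step lies over the upper end of that span. In eight of ten or more of these steps the class's median, added to the barrier at B3LYP-D3(BJ)/def2-SVP, gave the barrier at ωB97M-V/def2-TZVP to within 2.0 kcal/mol: on a next step of the class computed alike allow for that much. If nothing is added, this step's barrier at B3LYP-D3(BJ)/def2-SVP is 10.8 kcal/mol off the one at ωB97M-V/def2-TZVP; the class's median added gives a sum of 78.4 kcal/mol, 2.0 kcal/mol away: within the allowance; the allowance is the longer of the span's two sides from the median, so a step beyond the end nearer the median can still lie within the allowance. This step is itself among the 69 steps counted.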